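`[H]/[N:6]=[CH:1]/[CH:8](C)[C:4](N)=O.C[OH:9]`

Look at the ring of six reacting atoms that the saddle point of this step holds: C1, N6, H9, O9, C8 and C4. You start from two molecules, the imine `[H]/N=C/C(C)C(N)=O` and methanol, `CO`. With labels the whole step is `[H]/[N:6]=[CH:1]/[CH:8](C)[C:4](N)=O.C[OH:9]>>C[O:9][CH:8](C)[CH:1]([NH2:6])[C:4](N)=O`.

What has to happen around that ring? Read it off the drawn structures. Methanol gives up its hydrogen: O9-H9 breaks, and N6-H9 forms on the imine nitrogen. The oxygen goes to the carbon that carries the methyl group, and C8-O9 forms. That carbon gives up its amide group, so C8-C4 breaks, and the amide carbon ends on the neighbouring carbon, where C1-C4 forms. Meanwhile C1-N6 drops to a single bond. The product is `COC(C)C(N)C(N)=O`.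

Where do the structures come from? The saddle point and the minima on both sides of it were optimised at B3LYP-D3(BJ)/def2-SVP in the gas phase; the two other levels are single points on those structures.

Now you need a convention for the energies: unless something else is named, an energy here is an electronic energy at B3LYP-D3(BJ)/def2-SVP in the gas phase, and a barrier is counted from the separated molecules.

Two questions are open. What does going to each of the other levels do to the barrier of this step? And how high is the barrier at each of the three?

Take the shifts, one level after the other. As the single points have it, in electronic energy in the gas phase, the change from B3LYP-D3(BJ)/def2-SVP to M06-2X/def2-TZVP//B3LYP-D3(BJ)/def2-SVP raises the barrier, counted from the separated molecules, by 8.5 kcal/mol. For the other level, in electronic energy in the gas phase, the change from B3LYP-D3(BJ)/def2-SVP to ωB97M-V/def2-TZVP//B3LYP-D3(BJ)/def2-SVP raises the barrier, counted from the separated molecules, by 8.2 kcal/mol.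

And the barriers themselves, in that order of levels? In the calculation, keeping the structures of the saddle point and of the minima on both sides as B3LYP-D3(BJ)/def2-SVP gave them, the barrier in electronic energy above the separated molecules in the gas phase is 54.4 kcal/mol at B3LYP-D3(BJ)/def2-SVP, 62.9 kcal/mol at M06-2X/def2-TZVP and 62.6 kcal/mol at ωB97M-V/def2-TZVP.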